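`CC(=O)[N-:2]/[N+:8](C)=[N:3]/C.C1COC([C:9]#[CH:4])O1`

Start with what the drawing itself will vouch for, and with nothing else. In the azimine, N2 carries the negative formal charge and an acetyl group. The central N8 carries the positive formal charge and a methyl group. N3, joined to N8 by a double bond, carries the other methyl group. In the alkyne, C4 is the terminal carbon with its hydrogen, and C9 bears a five-membered ring with two oxygens, attached through the ring carbon that stands between them. The whole step as drawn is `CC(=O)[N-:2]/[N+:8](C)=[N:3]/C.C1COC([C:9]#[CH:4])O1>>CC(=O)[N:2]1[N:8](C)[N:3](C)[C:9](C2OCCO2)=[CH:4]1`. The step drawn here, read from left to right, is a 1,3-dipolar cycloaddition of an azimine to an alkyne.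

Check the labels before trusting any description. N3 pairs with C9, the carbon that bears the ring, and N2 pairs with C4, the carbon that bears hydrogen. So N3-C9 forms and N2-C4 forms, and N8 gains no bond to carbon. N3-N8 drops to a single bond. C9-C4 is drawn triple on the left and double on the right. The product holds a new five-membered ring of three nitrogens and two carbons, and it is drawn with no formal charges at all. The acetyl group, both methyl groups and the ring with two oxygens all survive the step as drawn.

The drawing stops at connectivity; heights and distances belong to the calculation. Two conventions come first. Here, barriers are counted from the complex of the two partners; unless something else is named they are given in electronic energy, in the gas phase, at B3LYP-D3(BJ)/def2-SVP. Also, the bond orders are of Wiberg's kind, in the IAO basis and the charges are IAO charges.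

On the climb, how far apart do N3 and C9 stand, and N2 and C4? 26% into the stretch of the path in which the bonds change, the electronic energy at B3LYP-D3(BJ)/def2-SVP in the gas phase stands at 13.1 kcal/mol above the complex of the two partners; N3-C9 is 2.46 Å long (bond order 0.13), N2-C4 is 2.28 Å long (0.17).

Where, then, does the transition state lie? The transition state comes at 45% of the stretch of the path in which the bonds change. Judged by how far the bond changes have come, the transition state is early.

And how high is that top, on the calculation's word? The computed climb is a 15.5 kcal/mol barrier in electronic energy above the complex of the two partners at B3LYP-D3(BJ)/def2-SVP in the gas phase. Beside it stands a 20.0 kcal/mol barrier in electronic energy above the complex of the two partners at ωB97M-V/def2-TZVP//B3LYP-D3(BJ)/def2-SVP in the gas phase. The path runs in one stage.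

One more check remains, on the far side of the top. How long are N3-C9 and N2-C4 there? 76% into the stretch of the path in which the bonds change, the electronic energy at B3LYP-D3(BJ)/def2-SVP in the gas phase stands at 3.1 kcal/mol below the complex of the two partners; N3-C9 is 1.86 Å long (bond order 0.74), N2-C4 is 1.65 Å long (0.85). At 76% of that stretch the path is not yet at its end: the energy there lies 47.6 kcal/mol above the minimum at the product end of the path. The calculation gives a reaction energy in electronic energy between the minima at the two ends of the path at B3LYP-D3(BJ)/def2-SVP in the gas phase that comes to -50.7 kcal/mol.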